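Start with the drawing: `CC[C@@:2]1(c2ccccc2Cl)[CH2:8][C:9](=O)[O:4]1>>CC[C:2](c1ccccc1Cl)=[CH2:8].O=[C:9]=[O:4]`. On the left is a four-membered lactone. The ring carbon C2 carries an ethyl group and an ortho-chlorophenyl group, and it is bonded to the ring oxygen O4. Next to it sits C8, a methylene that links C2 to the carbonyl carbon C9. On the right are an alkene, with the ethyl and aryl groups still on C2, and carbon dioxide.

As drawn, from left to right, this step is a loss of carbon dioxide from a beta-lactone ([2+2] cycloreversion to an alkene).

C8-C9 breaks and C2-O4 breaks. C8-C2 rises to a double bond, and O4-C9 rises to a double bond.

The forecaster reasoned that C2 would take on cationic character as the ring came apart. It reasoned that the ethyl group and the aryl ring would steady that charge. The forecaster thought the ortho chlorine would blunt this benefit. It also expected the four-membered ring to push the reaction forward. The forecaster concluded that the barrier should come in below that of an unsubstituted lactone. The forecaster argued that opening the small ring and making carbon dioxide should outweigh the loss of the two bonds that break. Conjugation with the aryl ring was thought to add further stabilisation. It expected the step to be downhill.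

So how high is the climb? Unless something else is named, an energy here is an electronic energy at ωB97M-V/def2-TZVP on geometries from B3LYP-D3(BJ)/def2-SVP in the gas phase, and a barrier is counted from the reactant at its lowest located minimum. The calculation finds a 41.3 kcal/mol barrier in electronic energy above the reactant at its lowest located minimum at ωB97M-V/def2-TZVP//B3LYP-D3(BJ)/def2-SVP in the gas phase. The blind forecast of 33.0 kcal/mol for the barrier in electronic energy above the reactant at its lowest located minimum at ωB97M-V/def2-TZVP//B3LYP-D3(BJ)/def2-SVP in the gas phase came out 8.3 kcal/mol too low.

A synthetic chemist will want to know what happens to that figure as corrections go on. The first correction brings a 38.9 kcal/mol barrier in electronic energy with zero-point energy above the reactant at its lowest located minimum at ωB97M-V/def2-TZVP//B3LYP-D3(BJ)/def2-SVP in the gas phase. The next one brings a 39.3 kcal/mol barrier in enthalpy above the reactant at its lowest located minimum at ωB97M-V/def2-TZVP//B3LYP-D3(BJ)/def2-SVP in the gas phase.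

What governs the rate of a step is the gap between the reactant and the saddle point once heat and disorder are both counted. For this saddle point we can read a 38.0 kcal/mol barrier in free energy (harmonic, 1 atm) above the reactant at its lowest located minimum at ωB97M-V/def2-TZVP//B3LYP-D3(BJ)/def2-SVP in the gas phase, and beside it a 38.0 kcal/mol barrier in free energy (harmonic, 1 M) above the reactant at its lowest located minimum at ωB97M-V/def2-TZVP//B3LYP-D3(BJ)/def2-SVP in the gas phase. The same saddle point also carries a 38.3 kcal/mol barrier in free energy (low modes after Grimme, 1 atm) above the reactant at its lowest located minimum at ωB97M-V/def2-TZVP//B3LYP-D3(BJ)/def2-SVP in the gas phase and a 38.3 kcal/mol barrier in free energy (low modes after Grimme, 1 M) above the reactant at its lowest located minimum at ωB97M-V/def2-TZVP//B3LYP-D3(BJ)/def2-SVP in the gas phase.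

The count can also start at another point, which gives a 39.0 kcal/mol barrier in electronic energy above the minimum at the reactant end of the path at ωB97M-V/def2-TZVP//B3LYP-D3(BJ)/def2-SVP in the gas phase.

Now for where the step leads. The path closes with a reaction energy in electronic energy between the minima at the two ends of the path at ωB97M-V/def2-TZVP//B3LYP-D3(BJ)/def2-SVP in the gas phase that comes to -9.6 kcal/mol. The same path also shows a reaction energy in electronic energy between the minima at the two ends of the path at B3LYP-D3(BJ)/def2-SVP in the gas phase that comes to -11.6 kcal/mol. The step as a whole has a reaction energy in electronic energy between the separate, relaxed molecules of the two sides at ωB97M-V/def2-TZVP//B3LYP-D3(BJ)/def2-SVP in the gas phase that comes to -4.7 kcal/mol. The blind forecast of -20.0 kcal/mol for the reaction energy in electronic energy between the separate, relaxed molecules of the two sides at ωB97M-V/def2-TZVP//B3LYP-D3(BJ)/def2-SVP in the gas phase came out 15.3 kcal/mol too low.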